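Look at what the drawing gives you: `CC(C)C(N)(O)[C:6](O)=[O:4].[H][H]>>CC(C)C(N)(O)[CH:6](O)[OH:4]`. Which groups sit at the reacting atoms? On the left stands a carboxylic acid: C6 carries a double bond to O4 and a hydroxyl group, and O4 bears no hydrogen. Directly bonded to C6 is a carbon with an amino group, a hydroxyl group and an isopropyl group, and that neighbour bears no hydrogen of its own. The second molecule is molecular hydrogen, Ha and Hb bonded to each other and to nothing else.

The steps of one class all share one pattern of changing bonds between the same elements; in this step a carbon-hydrogen bond forms, a hydrogen-oxygen bond forms, a hydrogen-hydrogen bond breaks and a carbon-oxygen double bond becomes a single bond; the members are steps that start from two molecules, taken from a public data set and computed anew. For the class it counts which bonds change and which of them share an atom, nothing else in the molecules; no member has more than 9 non-hydrogen atoms.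

What does the step do to these atoms? Two bonds form, one breaks, and one drops in order, and you can name each of them. Hb-Ha breaks. C6-Ha forms at the carbon of the acid. O4-Hb forms at its carbonyl oxygen. C6-O4 drops to a single bond. Each atom of the hydrogen molecule ends on a different atom of the acid. At the saddle point the reacting atoms C6, O4, Hb and Ha form a ring of four atoms. What is new in the product? C6 now bears Ha and two hydroxyl groups, and O4 now bears Hb.

B3LYP-D3(BJ)/def2-SVP for energies, geometries and harmonic frequencies alike, ideal gases at 298.15 K and 1 atm each; in this class two molecules meet at the saddle point, and barriers count from the separated molecules. Zero-point energy, thermal enthalpy and entropy all change on the way up; the first two changes, and minus the temperature times the third, make the electronic barrier a free energy of activation. This step's barrier is 66.6 kcal/mol in electronic energy and 75.5 kcal/mol in free energy: a correction of +8.9 kcal/mol. At the saddle point the two partners travel and tumble as one body; the free motion that is lost shows in the entropy term, +9.0 kcal/mol by itself. 44 steps of the class are counted: their median correction is +8.9 kcal/mol, and four of five run from +8.0 kcal/mol to +10.2 kcal/mol; this step's correction lies inside that range. For a further step of the class: its electronic barrier plus 8.9 kcal/mol, margin 1.3 kcal/mol: enough in at least four of five counted steps. Checked on this step itself: 75.5 kcal/mol from the rule, 75.5 kcal/mol from the calculation, a distance of 0.0 kcal/mol, inside the margin.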